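`C[B:3](C)[CH2:6]/[CH:5]=[CH:7]\c1ccc(Br)cc1`

B3-C7 forms and B3-C6 breaks in `C[B:3](C)[CH2:6]/[CH:5]=[CH:7]\c1ccc(Br)cc1>>C[B:3](C)[C@@H:7](c1ccc(Br)cc1)[CH:5]=[CH2:6]`. As drawn, from left to right, this step is a 1,3-borotropic shift of an allylboron compound.

On the left stands a molecule with no formal charge. Its boron, B3, carries two methyl groups and is bonded to C6, a methylene carbon, which gives boron three carbon neighbours. C6 is joined to C5, and C5 is doubly bonded to C7. C5 and C7 each bear one hydrogen, and C7 also bears a phenyl ring with bromine para to the chain. The C5-C7 double bond is drawn cis, with C6 and the aryl ring on the same side of it.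

On the right, the new bond B3-C7 ties boron to the carbon that bears the aryl ring. B3-C6 is lost, so boron passes from C6 to C7. C5-C7 drops to a single bond, and C6-C5 rises to a double bond. C6 is now the methylene end of a vinyl group, with C5 as its inner carbon. C7 bears four different groups, namely hydrogen, boron, the aryl ring and the vinyl group, and it is drawn as a stereocentre with one defined configuration.

By reaction energy is meant the difference between the reactant and the product, each at its lowest located minimum; electronic energies in the gas phase are used throughout; both levels are run on one set of geometries, from B3LYP-D3(BJ)/def2-SVP. This step's reaction energy reads 5.8 kcal/mol at B3LYP/def2-SVP and 4.7 kcal/mol at B3LYP-D3(BJ)/def2-SVP; that is a shift of -1.1 kcal/mol. Within the class, over 211 counted steps, the shift has a median of -1.9 kcal/mol, eight of ten from -2.9 kcal/mol to -0.8 kcal/mol; this step is among those counted and lies inside that span. For a further step in this class, the estimate of the reaction energy at B3LYP-D3(BJ)/def2-SVP is the value at B3LYP/def2-SVP less 1.9 kcal/mol, allowing 1.1 kcal/mol, as far as that span reaches from the median; such a margin covers the move from one level to the other and says nothing of the error left at the second. This step by the rule: 5.8 kcal/mol less 1.9 kcal/mol comes to 3.9 kcal/mol, where B3LYP-D3(BJ)/def2-SVP gives 4.7 kcal/mol; 0.8 kcal/mol apart, inside the margin.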